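I start with what the forecaster could see. It had the structures, the labelled atoms, the list of bonds that change, the level and the medium. It had no number of the calculation, no distance and no energy. So I read the drawing the same way.

The step as drawn is `CC[C@@:2]1(C(F)F)[CH2:8][C:9](=O)[O:4]1>>CC[C:2](C(F)F)=[O:4].O=[C:9]=[CH2:8]`.

As drawn, from left to right, this step is a [2+2] cycloreversion of a beta-lactone to a ketene and a carbonyl compound.

Now the drawing. The ring has four atoms: C2, C8, C9 and O4. C2 carries an ethyl group and a difluoromethyl group. C8 is a methylene. C9 carries the carbonyl oxygen. Two bonds break, C8-C2 and O4-C9. C2-O4 rises to a double bond. C8-C9 rises to a double bond. One fragment is a ketone built on C2, and the other is ketene.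

I take the breaking bonds. The forecaster reasoned that stretching C8-C2 would build positive character on C2. It argued that C2 would bear this as a tertiary centre with an ethyl group. The forecaster expected the difluoromethyl group to counteract some of that. The C8-C9-oxygen unit should carry the negative side as an enolate-like fragment. Stretching O4-C9 would instead call for acylium and alkoxide character, and that should be the worse option. The forecaster concluded that C8-C2 would be considerably longer than O4-C9 at the transition state. The ring oxygen should still be largely attached to the acyl carbon.

Then the barrier. The forecaster thought the orbital topology of a concerted split would be forbidden-like. It reasoned that only strong polarization could relieve this. The forecaster expected the step to be markedly endothermic, with ketene as a high-energy product. That endothermicity should lift the transition state further. The forecaster guessed one figure for the barrier and one for each breaking bond.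

Now the look of the transition state. The forecaster reasoned that one bond would be far along and the other behind. It reasoned that the products would still be unfinished. The forecaster concluded that the transition state would be central.

I go to the calculation, one item at a time. I take C8-C2. For this bond the calculation gives a C8-C2 distance of 1.54 Å at the reactant end of the path and a C8-C2 distance of 2.21 Å at the transition state. The forecast of 2.25 Å for C8-C2 was 0.04 Å too long, which counts as a hit.

I take the other ring bond. The computed path has an O4-C9 distance of 1.37 Å at the reactant end of the path and an O4-C9 distance of 1.85 Å at the transition state. The forecast of 1.80 Å for O4-C9 was 0.05 Å too short, which counts as a hit.

Next, the shape of the path. The path runs in one stage. The mode that carries the molecule over the crest has a single imaginary frequency of 548i cm-1. C8-C2 makes up 37% of the stretching of the two breaking bonds in the imaginary mode, and O4-C9 makes up 63% of the stretching of the two breaking bonds in the imaginary mode.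

I need the bonding now. Bond orders are Wiberg bond orders in the IAO basis and charges are IAO charges, at B3LYP-D3(BJ)/def2-SVP. The breaking pair comes up for inspection. The bond order of C8-C2 at the transition state, 0.35, and that of O4-C9, 0.39, are about the same. The other two bonds on the list carry a C8-C9 bond order of 1.37 at the transition state and a C2-O4 bond order of 1.37. C8-C2 has covered 64% of the way to its product bond order, and O4-C9 has covered 63% of the way to its product bond order. By this measure, the ring oxygen is less attached to the acyl carbon than the forecaster expected. On average the two breaking bonds stand at 64% of their change in bond order. At the transition state, C8-C2 and O4-C9 are about equally far along, with a synchronicity of 0.99 at the transition state. In bond order, the guess that one bond would be far along and the other behind does not hold. As for the position on the path, the blind forecast that the transition state would be central does not hold: the transition state is late.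

The energy remains. Energies are given in electronic energy at ωB97M-V/def2-TZVP//B3LYP-D3(BJ)/def2-SVP in the gas phase, unless something else is named, and a barrier is counted from the minimum at the reactant end of the path. The whole step comes with a reaction energy in electronic energy between the minima at the two ends of the path at ωB97M-V/def2-TZVP//B3LYP-D3(BJ)/def2-SVP in the gas phase that comes to 28.5 kcal/mol. The climb comes out as a barrier of 59.1 kcal/mol in electronic energy above the minimum at the reactant end of the path at ωB97M-V/def2-TZVP//B3LYP-D3(BJ)/def2-SVP in the gas phase. The blind forecast of 58.0 kcal/mol for the barrier in electronic energy above the minimum at the reactant end of the path at ωB97M-V/def2-TZVP//B3LYP-D3(BJ)/def2-SVP in the gas phase was 1.1 kcal/mol too low, which counts as a hit.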